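How far along its path does the saddle point of this step lie, how does that go with the reaction energy, and where does this step stand among its like? The answer begins at the reactant end of the path, before any bond has started to change. The reaction as drawn is `COC(OC)[C@@H:2]([C:5](C)=[O:7])[SiH:3](C)C>>COC(OC)/[CH:2]=[C:5](/C)[O:7][SiH:3](C)C`. As drawn, from left to right, this step is a 1,3-shift of a silyl group from carbon to oxygen.

At the reactant end stands the ketone `COC(OC)[C@@H:2]([C:5](C)=[O:7])[SiH:3](C)C`, an open chain built around C2. C2 is a stereocentre, marked as such in the drawing, and it carries four substituents: one hydrogen, the dimethylsilyl group through Si3, the acetyl group through C5, and the dimethoxymethyl group. C5 bears a methyl group and is doubly bonded to O7, which places the carbonyl group directly next to C2. Si3 bears one hydrogen and two methyl groups and has a single bond to C2. At this end, silicon and O7 share no bond. The dimethoxymethyl carbon carries one hydrogen and two methoxy groups, and it stands next to the reacting atom C2.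

At the product end stands the silyl enol ether `COC(/[CH:2]=[C:5](/C)[O:7][SiH:3](C)C)OC`. Here O7 links Si3 to C5, and C2 is doubly bonded to C5. C2 now carries only its hydrogen and the dimethoxymethyl group, and the drawing marks no stereocentre.

Four atoms take part: C2, C5, O7 and Si3. Si3 travels from C2 to O7, and C5 stands between those two atoms. One bond forms and one breaks: Si3-O7 forms, and Si3-C2 breaks. The other two bonds change their order: C2-C5 rises to a double bond, and C5-O7 drops to a single bond. The hydrogen and the two methyl groups on silicon travel with it. The methyl group on C5, as well as the hydrogen and the dimethoxymethyl group on C2, stay where they are, and the bonds that hold them are absent from the list of bonds that change.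

How far a bond has come means the share that it has made of its change in Wiberg bond order between the path's two ends; energies are electronic, at B3LYP-D3(BJ)/def2-SVP, in the gas phase, counted from the minimum at the reactant end of the path. 29.1 kcal/mol is the barrier, -12.5 kcal/mol the reaction energy. At the saddle point Si3-O7 measures 1.97 Å (bond order 0.41) and Si3-C2 measures 2.30 Å (bond order 0.36). On the mean the two forming and breaking bonds have come 55% of their way at the saddle point; the 56 steps of its class computed alike show a median of 54%, eight of ten between 52% and 55%: this step lies at the upper edge of that span, within a point of its end. These steps split at their median reaction energy, -7.7 kcal/mol: the more downhill half has its saddle points at a median of 54%, the other half at 54%: within a point of each other: in this class the two halves do not part; this step is of the more downhill half. Three classes, computed alike and ordered by their median reaction energies, each with that median and, behind it, the median of how far the bonds have come at its saddle points: a 1,3-dipolar cycloaddition of a sulfine (a thiocarbonyl oxide) to an alkyne, 524 steps: -57.1 kcal/mol, 30%; this step's class, 56 steps: -7.7 kcal/mol, 54%; a loss of carbon dioxide from a 1,3,4-oxathiazol-2-one to a nitrile sulfide, 144 steps: +8.4 kcal/mol, 62%. Eight of ten or more of the steps of this step's class keep within 2 points of its median; allow for as much on a next step of the class. At the more reliable ωB97M-V/def2-TZVP the median reaction energy for the 1,3-dipolar cycloaddition of a sulfine to an alkyne would be about -49 kcal/mol in place of -57.1 kcal/mol. At ωB97M-V/def2-TZVP the median reaction energy for the loss of carbon dioxide from a 1,3,4-oxathiazol-2-one to a nitrile sulfide would be about +17 kcal/mol in place of +8.4 kcal/mol.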